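`C[C@:4]1(c2ccc(C#N)cc2)[CH:8]=[CH:5][CH2:2][S:9]1(=O)=O>>C/[C:4](c1ccc(C#N)cc1)=[CH:8]\[CH:5]=[CH2:2].O=[S:9]=O`

`CC(C)C[C@@:4]1(C)[CH:8]=[CH:5][CH2:2][S:9]1(=O)=O>>CC(C)C/[C:4](C)=[CH:8]/[CH:5]=[CH2:2].O=[S:9]=O`

The two reactions drawn here belong to one class: read from left to right, each is a cheletropic loss of sulfur dioxide from a 3-sulfolene to a diene.

The single change between the two structures is the group on C4: the 4-cyanophenyl member carries a 4-cyanophenyl ring there, the isobutyl member an isobutyl chain. The rest of the reacting skeleton is shared. Each reactant is a five-membered ring of C4, C8, C5, C2 and S9. S9 carries two oxygens, the ring double bond lies between C8 and C5, and C2 is a methylene. C4 is bonded to S9, C8, a methyl group and the varied group.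

Now the bond changes, which are the same for both members. C4-S9 and C2-S9 break, so S9 leaves the ring with its two oxygens. C4-C8 rises to a double bond, C5-C2 rises to a double bond, and C8-C5 drops to a single bond. Nothing forms between atoms that were not already bonded.

Where the change sits: the varied group is attached directly to C4, one of the two carbons that lose a bond to S9. In the 4-cyanophenyl member, a benzene ring carbon is bonded to C4, and the cyano group stands further off, at the ring position opposite that carbon. In the isobutyl member, a methylene of the chain is bonded to C4, and the branch carbon with its two methyl groups lies one atom further out.

The products are sulfur dioxide and an open-chain diene. C2 is the diene's methylene end, and C4 is its other end, carrying the methyl group and the varied group.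

Gaps of 1.0 kcal/mol or less are left uncalled; the geometries come from the gas phase for both media; both members' barriers are counted from the reactant at its lowest located minimum; the kind of energy and the level stay the same throughout: electronic energy, at B3LYP-D3(BJ)/def2-SVP.

In the gas phase, the 4-cyanophenyl member has a barrier of 18.0 kcal/mol and the isobutyl member one of 22.5 kcal/mol; between the two lies a gap of 4.5 kcal/mol, the 4-cyanophenyl member being the lower.

The 4-cyanophenyl member comes to a barrier of 19.2 kcal/mol in a conductor-like polarizable continuum model of acetonitrile, the isobutyl member to one of 22.8 kcal/mol, a gap of 3.6 kcal/mol with the 4-cyanophenyl member as the lower.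

The 4-cyanophenyl member's barrier moves by +1.2 kcal/mol from the gas phase to the conductor-like model of acetonitrile, the isobutyl member's by +0.3 kcal/mol; the gap, the isobutyl member's barrier less the 4-cyanophenyl member's, goes from +4.5 kcal/mol to +3.6 kcal/mol: a move of 0.9 kcal/mol.

Over 397 counted pairs, made of 293 reactions of this class, the sizes of the moves have these medians: 0.9 kcal/mol for a barrier, 0.7 kcal/mol for a gap; for eight of ten gaps the move is 1.5 kcal/mol or less; 225 of the pairs have a gap that is called in the gas phase: in the conductor-like model of acetonitrile the order is kept in 173 of these, turned round in 1 and too close to call in 51; the count holds this pair too.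

As for a further pair of this class, what the gap is in the gas phase serves as the estimate in the conductor-like model of acetonitrile, and 1.5 kcal/mol is what eight of ten keep within; the barriers themselves move somewhat further: 0.9 kcal/mol in the median against 0.7 kcal/mol, less than twice as far; how true the continuum model is lies outside these numbers.

Worked on this pair: a move of 0.9 kcal/mol, within the 1.5 kcal/mol that eight of ten keep; the pair's order holds: the 4-cyanophenyl member has the lower barrier in the gas phase and in the conductor-like model of acetonitrile.

How often such an estimate holds was counted on some computed cases of the class; for further cases it may hold less often.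

Outside that comparison, on the same geometries, the more reliable ωB97M-V/def2-TZVP gives gas-phase barriers of 32.6 kcal/mol for the 4-cyanophenyl member and 36.0 kcal/mol for the isobutyl member.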